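Which groups sit on the atoms that react in `O=[C:3]1[CH2:2][C@:8](C2CC2)(C(F)(F)F)[O:1]1>>O=[C:3]=[O:1].FC(F)(F)[C:8](C1CC1)=[CH2:2]`?

The step drawn here, read from left to right, is a loss of carbon dioxide from a beta-lactone ([2+2] cycloreversion to an alkene).

The reactant `O=[C:3]1[CH2:2][C@:8](C2CC2)(C(F)(F)F)[O:1]1` has a ring of four atoms: O1, C3, C2 and C8. Besides its ring bonds to O1 and C2, C8 carries a trifluoromethyl group and a cyclopropyl group, and it is drawn as a stereocentre. C2 is a methylene group between C8 and C3. C3 is the carbonyl carbon, and its ring bond runs to O1.

Where does each labelled atom end up? The product `O=[C:3]=[O:1]`, carbon dioxide, holds C3 and O1. The product `[CH2:2]=[C:8](C1CC1)C(F)(F)F`, an alkene with no stereocentre, holds C2 and C8, with C2 as its methylene end.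

Which bonds change? C2-C3 breaks, and C8-O1 breaks. C2-C8 rises to a double bond. O1-C3 rises to a double bond, and C3 then has double bonds to two oxygen atoms.

No structure was relaxed in a solvent model: each such model acts on the gas-phase geometries as they are; barriers are heights above the reactant at its lowest located minimum; all barriers rest on electronic energies from B3LYP-D3(BJ)/def2-SVP.

For this step the calculation gives a barrier of 37.8 kcal/mol in the gas phase and of 35.4 kcal/mol in a conductor-like polarizable continuum model of toluene: a change of -2.4 kcal/mol.

Taking the 172 counted steps of the class together, the shifts centre on a median of -2.1 kcal/mol, with eight of ten inside -3.5 kcal/mol to -0.3 kcal/mol; this step is one of the counted; it lies within that span.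

Where a further step of this class comes in, the barrier in the gas phase less 2.1 kcal/mol serves as the estimate of the one in the conductor-like model of toluene, in most cases within 1.8 kcal/mol (so far does the span reach from its median); what the margin covers is the shift's spread among the counted steps, not a model's error; more than half of the median shift is margin here (1.8 kcal/mol of 2.1 kcal/mol): the direction carries to a further step, the size much less so.

Carried out on this step, the rule gives 37.8 kcal/mol less 2.1 kcal/mol, that is 35.7 kcal/mol, while the conductor-like model of toluene gives 35.4 kcal/mol, a distance of 0.3 kcal/mol, inside the margin; without the 2.1 kcal/mol of the rule the gap is 2.4 kcal/mol.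

How often such an estimate holds was counted on some computed cases of the class; for further cases it may hold less often.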